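`C/[N:9]=[CH:7]/[C:2]([N+](=O)[O-])=[CH:4]\[O:5][C:8](C)=O>>C[N:9](/[CH:7]=[C:2](/[N+](=O)[O-])[CH:4]=[O:5])[C:8](C)=O`

`C/[N:9]=[CH:7]/[C:2](C(F)(F)F)=[CH:4]\[O:5][C:8](C)=O>>C[N:9](/[CH:7]=[C:2](/C(F)(F)F)[CH:4]=[O:5])[C:8](C)=O`

One class holds both reactions shown: taken from left to right as drawn, either one is a 1,5-shift of an acyl group from oxygen to nitrogen.

The single change between the two structures is the group on C2: a nitro group in the nitro member, a trifluoromethyl group in the trifluoromethyl member. On the left-hand side of each reaction stands one open chain in which N9 is double-bonded to C7, C7 is singly bonded to C2, C2 is double-bonded to C4, and C4 is singly bonded to O5, the oxygen that bears the acetyl group through C8. On the right-hand side stands one molecule again, an isomer of the left-hand molecule, in which the acetyl group sits on N9 and O5 ends the chain as a carbonyl oxygen on C4. The N9-C8 bond is new on the right-hand side, and the O5-C8 bond is gone. C7-C2 rises to a double bond, and so does C4-O5; N9-C7 drops to a single bond, and so does C2-C4. The changed group sits on C2 on both sides. C2 is an atom whose bonds to C7 and C4 change, and it stands apart from the new bond and the lost bond: C7 lies between C2 and N9, C4 between C2 and O5.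

Neither kind of energy has structures of its own: structures and harmonic frequencies are those of B3LYP-D3(BJ)/def2-SVP; lower means more negative or less positive, and a lower member is named only where the two differ by more than 1.0 kcal/mol; both reaction energies are defined alike: the difference between the reactant and the product, each at its lowest located minimum, with the left-hand side subtracted; what is compared throughout is the reaction energy at B3LYP-D3(BJ)/def2-SVP in the gas phase; in the free energies the temperature is 298.15 K and each molecule is an ideal gas at 1 atm.

The reaction energies in electronic energy are -14.1 kcal/mol (the nitro member) and -11.5 kcal/mol (the trifluoromethyl member); the two differ by 2.6 kcal/mol, with the nitro member the lower.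

In free energy, -13.1 kcal/mol is computed as the reaction energy of the nitro member, -9.0 kcal/mol as that of the trifluoromethyl member; the difference comes to 4.1 kcal/mol, and the lower value belongs to the nitro member.

Subtracting the nitro member's reaction energy from the trifluoromethyl member's gives the energy of a formal exchange: the trifluoromethyl member's reaction forwards, the nitro member's backwards.

The nitro member's reaction energy shifts by +1.0 kcal/mol between electronic energy and free energy; the trifluoromethyl member's shifts by +2.5 kcal/mol; the difference was +2.6 kcal/mol and becomes +4.1 kcal/mol: a change of 1.5 kcal/mol.

The count for this class covers 169 pairs built from 148 reactions: by size, reaction energies shift by 1.5 kcal/mol in the median and differences change by 0.6 kcal/mol; eight in ten differences change by no more than 1.1 kcal/mol; of 108 pairs with a lower member in electronic energy, that member is still the lower in free energy in 98, the other one in none, and the call is too close in 10; the pairs counted for the class include this pair.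

On a further pair from this class, take the difference in free energy to be its value in electronic energy: within 1.1 kcal/mol of that value eight times out of ten; the ranking is kept in 98 of 108 ranked pairs; one reaction energy alone shifts by 1.5 kcal/mol in the median, at least double the 0.6 kcal/mol of a difference; whether the harmonic treatment is right in itself, these counts do not say.

This pair's own difference changes by 1.5 kcal/mol between the two settings, outside the rule's 1.1 kcal/mol; in electronic energy as in free energy, the lower reaction energy belongs to the nitro member.

How often such an estimate holds was counted on some computed cases of the class; for further cases it may hold less often.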